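A: Start with the reaction as drawn, `CC(C)C/[C:6](=[CH:1]/[CH:2]=[N:3]/C)[CH3:9]>>CC(C)C[C:6](/[CH:1]=[CH:2]\[NH:3]C)=[CH2:9]`. On the left, C6 carries a methyl group, C9, and an isobutyl group, and a double bond joins C6 to C1.

B: And at the other end of the chain?

A: C1 is joined by a single bond to C2, and C2 is joined by a double bond to N3, which bears a methyl group. C1 and C2 each carry one hydrogen. N3 has no hydrogen on the left; on the right it carries H9.

B: What then has to move?

A: H9 goes from C9 to N3, so H9-C9 breaks and H9-N3 forms.

A: As drawn, from left to right, this step is a [1,5] sigmatropic shift of hydrogen from a methyl group, cis to the imine carbon and facing the lone pair of nitrogen, to the nitrogen of a 1-azadiene, giving a dienamine.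

B: What does the drawing demand of the atoms between C9 and N3?

A: The double bonds shift along the chain. C9-C6 rises to a double bond, C6-C1 drops to a single bond, C1-C2 rises to a double bond and C2-N3 drops to a single bond. On the right, C6 keeps the isobutyl group and bears a methylene end, C9, while N3 holds its methyl group, the former H9 and C2.

B: Then H9 is the atom to watch, with C9 and N3 as its two partners. What conventions do the numbers carry?

A: Unless something else is named, barriers are counted from the minimum at the reactant end of the path and given in electronic energy, in the gas phase, at B3LYP-D3(BJ)/def2-SVP. Also, by bond order is meant the Wiberg bond order in the IAO basis, by charge the IAO charge.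

A: Look at H9-C9 and H9-N3 on the computed path: 25% into the stretch of the path in which the bonds change, the electronic energy at B3LYP-D3(BJ)/def2-SVP in the gas phase stands at 16.6 kcal/mol above the minimum at the reactant end of the path; H9-N3 is 1.62 Å long (bond order 0.15), H9-C9 is 1.14 Å long (0.76).

B: Where does the transition state lie?

A: 44% of the stretch of the path in which the bonds change lies before the transition state.

B: How far have the bond changes come there?

A: Judged by how far the bond changes have come at the transition state, 52% on average (under 40% early, over 60% late), the transition state is central; the per cent of the stretch says where it lies on the way, which is another measure. Along the path the bonds change in one stage.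

B: How high is the transition state?

A: The calculation gives a barrier of 25.5 kcal/mol at B3LYP-D3(BJ)/def2-SVP in the gas phase, in electronic energy, above the minimum at the reactant end of the path. Beside it stands a barrier of 29.1 kcal/mol at ωB97M-V/def2-TZVP//B3LYP-D3(BJ)/def2-SVP in the gas phase, in electronic energy, above the minimum at the reactant end of the path.

B: Where does H9 stand between C9 and N3 past the transition state?

A: 76% into the stretch of the path in which the bonds change, the electronic energy at B3LYP-D3(BJ)/def2-SVP in the gas phase stands at 14.5 kcal/mol above the minimum at the reactant end of the path; H9-N3 is 1.03 Å long (bond order 0.79), H9-C9 is 1.80 Å long (0.09). The path goes on beyond the point at 76% of that stretch: the energy there is still 10.1 kcal/mol above the minimum at the product end of the path. The step comes with a 4.4 kcal/mol reaction energy at B3LYP-D3(BJ)/def2-SVP in the gas phase, in electronic energy, between the minima at the two ends of the path.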